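Take the ring of five atoms in which the bonds change, and read it off the reaction as drawn: `CC[CH:7]=[N+:5]=[N-:1].C[C:6]1=[CH:3]C1>>CC[C@@H:7]1[N:5]=[N:1][C@@:6]2(C)C[C@@H:3]12`. As drawn, from left to right, this step is a 1,3-dipolar cycloaddition of a diazo compound to an alkene. What are you looking at on the left? One molecule is a diazo compound, with C7, N5 and N1 in a chain; N5 carries a formal plus charge and N1 a formal minus charge. C7 bears an ethyl group and one hydrogen. The other molecule is a methylcyclopropene, a three-membered ring with its double bond between C6 and C3; C6 bears the methyl group and C3 one hydrogen. And on the right? You have one neutral molecule: C7, N5, N1, C6 and C3 now make up a ring, and that ring shares C3-C6 with the three-membered ring. Which bonds are new? C7-C3 and N1-C6 form. What of the old ones? C7-N5 drops to a single bond, and C3-C6 drops to a single bond. The formal charges on N5 and N1 are gone. C7, C6 and C3 are stereocentres as drawn, each with its configuration given. Energies, geometries and harmonic frequencies alike come from B3LYP-D3(BJ)/def2-SVP, gas phase; throughout this class two molecules become one; the two reaction energies told here are taken between the separate, relaxed molecules of the two sides, as the product side's energy less the reactant side's. The electronic reaction energy of this step, -60.7 kcal/mol, becomes -55.1 kcal/mol with zero-point energy: the correction amounts to +5.6 kcal/mol. The correction is a change in zero-point energy, the energy that every vibration keeps even at absolute zero: one molecule made from two has more vibrations than the two had together. Leaving the class aside and counting all 22,029 computed steps in which two molecules become one, none larger than 28 non-hydrogen atoms, the corrections centre on a median of +4.5 kcal/mol, with four in five between +3.4 kcal/mol and +5.6 kcal/mol; for a step whose class is not counted, that gives: electronic reaction energy plus 4.5 kcal/mol, margin 1.1 kcal/mol. That count is mostly of cycloadditions, though, and a whole class of any kind can lie outside its margin. In this one class 719 steps are counted: median correction +4.9 kcal/mol, four fifths of them between +4.1 kcal/mol and +5.6 kcal/mol; this step lies at the upper end of that range. The finer rule puts the reaction energy with zero-point energy of a further step of the class at its electronic reaction energy plus 4.9 kcal/mol, margin 0.8 kcal/mol (how far that range reaches from its median); neither margin says how accurate a reaction energy is at this level: each measures the spread of the correction. Worked on this step, the rule by the count of molecules gives -56.2 kcal/mol; computed: -55.1 kcal/mol; 1.1 kcal/mol apart, inside the count's margin of 1.1 kcal/mol. With the class's median instead, -60.7 kcal/mol plus 4.9 kcal/mol makes -55.8 kcal/mol, 0.7 kcal/mol away from the computed -55.1 kcal/mol, inside the class's margin of 0.8 kcal/mol; on this step the class's rule is the closer of the two.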